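For the step `COc1ccc(C[S@@H+:2][SiH2-:6])cc1>>COc1ccc(C[S:2][SiH3:6])cc1`, which bonds change, what barrier does the calculation give, and what is to be allowed for on a next step of its class?

Si6-H2 has to be made and S2-H2 has to be broken. The step drawn here, read from left to right, is a shift of a hydrogen from sulfur to silicon in the Lewis adduct of a silylene with a single thiol molecule, the second half of the insertion into the S-H bond, computed in the gas phase. In the reactant, `COc1ccc(C[SH+:2][SiH2-:6])cc1`, S2 carries a formal positive charge and has three neighbours: H2, Si6 and the methylene carbon of a benzyl group. The benzene ring of that group bears a methoxy group para to the methylene carbon. Si6 carries a formal negative charge and also has three neighbours: S2 and two hydrogens. H2 stands on S2, and S2 is bonded directly to Si6, so H2 passes between neighbouring atoms. The product, `COc1ccc(C[S:2][SiH3:6])cc1`, has Si6-H2 as its new bond: Si6 now bears three hydrogens and S2, S2 bears the methylene carbon and Si6 and no hydrogen, and neither atom carries a formal charge.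

Geometries from B3LYP-D3(BJ)/def2-SVP; on them electronic energies in the gas phase, barriers from the reactant at its lowest located minimum. This step's barrier is 16.1 kcal/mol at B3LYP-D3(BJ)/def2-SVP and 20.1 kcal/mol at ωB97M-V/def2-TZVP: it moves by +4.0 kcal/mol. The median move among 141 steps of its class computed alike is +3.7 kcal/mol; eight of ten of those steps lie between +2.9 kcal/mol and +4.8 kcal/mol: this step lies inside that span. For a next step of this class computed alike, add the class's median to its barrier at B3LYP-D3(BJ)/def2-SVP and allow 1.1 kcal/mol either way for the barrier at ωB97M-V/def2-TZVP: eight of ten or more of the steps counted came within the allowance. This step's own barriers, 16.1 kcal/mol at B3LYP-D3(BJ)/def2-SVP and 20.1 kcal/mol at ωB97M-V/def2-TZVP, differ by 4.0 kcal/mol; the sum comes to 19.8 kcal/mol with the median, 0.3 kcal/mol away: within the allowance. This step belongs to the 141 steps counted.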